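The forecaster could see the drawn structures and the bonds that change, and it could see no number from the calculation. The step as drawn runs `C[Si](C)(C)[C:2]1=[CH:1]C[CH:5]=[CH:6]1.FC[CH:3]=[O:4]>>C[Si](C)(C)[C:2]1=[CH:6][C@H:5]2C[C@@H:1]1[C@H:3](CF)[O:4]2`. The step drawn here, read from left to right, is a hetero-Diels-Alder reaction of a diene with a heterodienophile. Partner A is `C[Si](C)(C)[C:2]1=[CH:1]C[CH:5]=[CH:6]1`, which bears C1, C2, C5 and C6, and partner B is `[O:4]=[CH:3]CF`, which bears C3 and O4. Partner A is a ring of five atoms. C1 and C2 share a double bond, C5 and C6 share another, and C2 carries the trimethylsilyl group. Partner B has a double bond between C3 and O4, and C3 carries the fluoromethyl group. Two bonds form, C1-C3 and C5-O4. In the same step C1-C2 drops to a single bond, C6-C5 drops to a single bond, C3-O4 drops to a single bond and C2-C6 rises to a double bond.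

How high should the climb be? The forecaster reasoned that an aldehyde without a strong activating group or a catalyst would be a sluggish dienophile. It thought the fluoromethyl group would make C3 a little more electrophilic. The silyl group on C2 should help to carry the positive charge on the fragment C2-C6-C5, and that should ease the barrier somewhat. The forecaster judged that the sluggishness of the aldehyde would outweigh both aids.

Where should the atoms of the new bonds stand at the transition state? The forecaster reasoned that C3 would be the electrophilic end of the carbonyl, so C1 should reach it first. It expected C1-C3 to be the more developed bond. It thought O4 would be the less reactive end, and it expected the bond to C5 to stay long.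

What would the transition state look like as a whole? The forecaster concluded that the carbon-carbon bond would be fairly advanced and that the carbon-oxygen bond would still be open. It pictured a central transition state.

Now the height of the climb. For the energies, here the level is ωB97M-V/def2-TZVP//B3LYP-D3(BJ)/def2-SVP in the gas phase, energies are told in electronic energy and a barrier is measured from the separated molecules, save where something else is named. This step's numbers are for its exo transition state, which lies above the endo one. One figure is a barrier that comes to 11.9 kcal/mol above the separated molecules, in electronic energy at B3LYP-D3(BJ)/def2-SVP in the gas phase. The figure to weigh is a barrier that comes to 17.1 kcal/mol above the separated molecules, in electronic energy at ωB97M-V/def2-TZVP//B3LYP-D3(BJ)/def2-SVP in the gas phase. The blind forecast of 27.0 kcal/mol for the barrier in electronic energy above the separated molecules at ωB97M-V/def2-TZVP//B3LYP-D3(BJ)/def2-SVP in the gas phase turned out 9.9 kcal/mol too high. Over the whole step the calculation reaches a reaction energy that comes to -16.6 kcal/mol between the separate, relaxed molecules of the two sides, in electronic energy at ωB97M-V/def2-TZVP//B3LYP-D3(BJ)/def2-SVP in the gas phase.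

What does the transition state cost the two partners? The electronic distortion energy of partner A at B3LYP-D3(BJ)/def2-SVP in the gas phase, 21.0 kcal/mol, is larger than that of partner B, 17.3 kcal/mol. Set against this is an electronic interaction energy of -26.5 kcal/mol between the two distorted partners at the transition state at B3LYP-D3(BJ)/def2-SVP in the gas phase. And the frontier orbitals of the two partners? The gap from the HOMO of partner B to the LUMO of partner A at B3LYP-D3(BJ)/def2-SVP, 6.8 eV, is larger than the gap from the HOMO of partner A to the LUMO of partner B at B3LYP-D3(BJ)/def2-SVP, 4.7 eV.

Next, the geometry of the new bonds. The optimised structure has C1-C3 at 1.92 Å at the transition state. The forecast of 2.05 Å for C1-C3 turned out 0.13 Å too long, which counts as a hit. Across the other new bond, the calculation shows C5-O4 at 2.16 Å. The forecast of 2.40 Å for C5-O4 turned out 0.24 Å too long. The path ends with C1-C3 at 1.56 Å at the product end of the path and C5-O4 at 1.46 Å.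

What remains is the look of the transition state. The charges are IAO charges and the bond orders are of Wiberg's kind, in the IAO basis, at B3LYP-D3(BJ)/def2-SVP. The bond order of C1-C3 at the transition state, 0.53, is larger than that of C5-O4, 0.29. In the ring of partner A the structure shows C2-C6 with a bond order of 1.43 at the transition state, C1-C2 with a bond order of 1.29 and C6-C5 with a bond order of 1.45. The carbonyl of partner B stands with C3-O4 with a bond order of 1.39. Turning to progress, C1-C3 has made 56% of its change in bond order, and C5-O4 has made 32% of its change in bond order. At the transition state, C5-O4 is less advanced than C1-C3. The two forming bonds have made 44% of their change in bond order on average at the transition state. On the overall position along the path, the blind forecast that the transition state would be central holds: this is a central transition state.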